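`Cl/[CH:8]=[CH:9]/[CH:4]=[CH:2]/COC/[CH:3]=[CH:1]/Cl`

We start with what sits on the reacting carbons: C8 and C1 each carry a chlorine, while C2 and C3 each carry a methylene group, and those two methylene groups are joined through one oxygen atom. The step as drawn on our board is `Cl/[CH:8]=[CH:9]/[CH:4]=[CH:2]/COC/[CH:3]=[CH:1]/Cl>>Cl[C@H:8]1[CH:9]=[CH:4][C@H:2]2COC[C@@H:3]2[C@H:1]1Cl`. The step drawn here, read from left to right, is an intramolecular Diels-Alder reaction. We can read the diene along C8, C9, C4 and C2, and the alkene partner is C3 and C1. Two bonds form, C8-C1 and C2-C3. C9-C4 rises to a double bond. C8-C9, C4-C2 and C1-C3 each drop to a single bond. In the drawn product a six-membered carbocycle is fused to a five-membered ring that holds the oxygen.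

From these structures the forecaster reasoned that neither partner was activated. It expected a barrier raised further by a poor dienophile and by closing the oxygen ring. The forecaster reasoned that the tether would hold C2 and C3 close, so C2-C3 should form earlier than C8-C1. The forecaster argued that C8 and C1 would start further apart and that their chlorine-bearing carbons would repel each other. One would expect a transition state central between reactant and product. It assumed that the bonds would change in one stage with no intermediate.

Before we put numbers up, a word on how we count: unless something else is named, barriers are counted from the minimum at the reactant end of the path and given in electronic energy, in the gas phase, at B3LYP-D3(BJ)/def2-SVP. And for the bonds, by bond order is meant the Wiberg bond order in the IAO basis, by charge the IAO charge.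

Let us keep C8-C1 and C2-C3 in view as we walk the path. In the calculation, the point at 2% of the stretch of the path in which the bonds change has an electronic energy at B3LYP-D3(BJ)/def2-SVP in the gas phase of 11.9 kcal/mol above the minimum at the reactant end of the path, with 2.83 Å for C8-C1 (bond order 0.04), 2.59 Å for C2-C3 (0.06).

Where does the transition state lie? The transition state comes at 47% of the stretch of the path in which the bonds change. The blind forecast that the transition state would be central does not hold: at the transition state the two forming bonds stand, on average, at 36% of their change in bond order; under 40% counts as early and over 60% as late, so it is early; the per cent of the stretch measures something else, the place on the way. The ring fusion at this saddle point is trans.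

We turn now to the height of that saddle point. The calculation offers two heights for it, and one is a barrier of 26.9 kcal/mol above the minimum at the reactant end of the path, in electronic energy at ωB97M-V/def2-TZVP//B3LYP-D3(BJ)/def2-SVP in the gas phase. The other, the path's own, is a barrier of 21.8 kcal/mol above the minimum at the reactant end of the path, in electronic energy at B3LYP-D3(BJ)/def2-SVP in the gas phase. The blind forecast of 27.0 kcal/mol for the barrier in electronic energy above the minimum at the reactant end of the path at B3LYP-D3(BJ)/def2-SVP in the gas phase came out 5.2 kcal/mol too high.

Now we put a mark on each new bond, C8-C1 and C2-C3. C8-C1 has made half of its change by 58% of the stretch of the path in which the bonds change. C2-C3 has made half of its change by 53% of that stretch. The blind forecast that C2-C3 would change before C8-C1 along the path stays open: the calculation does not settle it. As for the path as a whole, the forecast that the path would run in one stage holds: along the path the bonds change in one stage.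

We return once more to C8-C1 and C2-C3. Here the calculation has the point at 75% of the stretch of the path in which the bonds change has an electronic energy at B3LYP-D3(BJ)/def2-SVP in the gas phase of 6.1 kcal/mol above the minimum at the reactant end of the path, with 2.06 Å for C8-C1 (bond order 0.71), 1.80 Å for C2-C3 (0.79). The point at 75% of that stretch is not the path's end: its energy stands 34.5 kcal/mol above the minimum at the product end of the path. The calculation gives a reaction energy of -28.4 kcal/mol between the minima at the two ends of the path, in electronic energy at B3LYP-D3(BJ)/def2-SVP in the gas phase.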